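The bonds to be made and broken are named by the atom labels of the reaction as drawn: `C[C:4](C)=[S+:8][O-:6].CO/[CH:2]=[CH:9]/C=O>>CO[C@@H:2]1[C:4](C)(C)[S:8][O:6][C@H:9]1C=O`. The step drawn here, read from left to right, is a 1,3-dipolar cycloaddition of a sulfine (a thiocarbonyl oxide) to an alkene. Two bonds form: C4-C2 and O6-C9. No drawn bond breaks outright. C4-S8 drops to a single bond, and C2-C9 drops to a single bond. Two molecules stand on the left of the arrow and one stands on the right. The sulfine `C[C:4](C)=[S+:8][O-:6]` is a chain of three atoms, C4, S8 and O6, with a formal positive charge on S8 and a formal negative charge on O6; two methyl groups sit on C4. The alkene `CO/[CH:2]=[CH:9]/C=O` has a methoxy group on C2 and a formyl group on C9, and these two groups are drawn trans across C2-C9. The product `CO[C@H:2]1[C@H:9](C=O)[O:6][S:8][C:4]1(C)C` has a five-membered ring, made up of C2, C4, S8, O6 and C9 in that sequence, and it carries no formal charges. C4 now has four single bonds, one of them the new bond to C2. S8 has two single bonds, to C4 and O6, and O6 has two single bonds, to S8 and C9. C2 and C9 are stereocentres in the product as drawn, with the methoxy group on C2 and the formyl group on C9 as ring substituents.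

Both reaction energies are differences between the separate, relaxed molecules of the two sides, product side less reactant side; in this class two molecules become one; a single level serves throughout, B3LYP-D3(BJ)/def2-SVP in the gas phase, for geometries and harmonic frequencies too; free energies are for ideal gases at 298.15 K, each species at 1 atm. The correction of this step is +17.0 kcal/mol: its reaction energy is -27.5 kcal/mol in electronic energy and -10.5 kcal/mol in free energy. The entropy term alone comes to +14.5 kcal/mol: the product is one molecule where two moved and turned freely, and that motion is now vibration; the rest of the correction, +2.5 kcal/mol, is zero-point energy and thermal enthalpy. Over all 22,021 computed steps in which two molecules become one, whatever their class, none larger than 28 non-hydrogen atoms, +18.1 kcal/mol is the median correction, and from +16.1 kcal/mol to +19.7 kcal/mol lie four in five; where no class is known, add 18.1 kcal/mol to the electronic reaction energy and keep a margin of 2.0 kcal/mol. That count is mostly of cycloadditions, though, and a whole class of any kind can lie outside its margin, often at about 15 kcal/mol. Set apart as this class, 512 counted steps show a median correction of +18.6 kcal/mol, with +17.7 kcal/mol to +19.7 kcal/mol for four in five; this step lies under that range. The class's rule gives a further step's reaction energy in free energy as its electronic reaction energy plus 18.6 kcal/mol, give or take 1.1 kcal/mol (how far that range reaches from its median); a margin here is on the correction alone, not on the reaction energy's own accuracy. This step by the coarser rule: -9.4 kcal/mol, against -10.5 kcal/mol from the calculation, a gap of 1.1 kcal/mol, inside that rule's margin of 2.0 kcal/mol. With the class known, -27.5 kcal/mol plus 18.6 kcal/mol comes to -8.9 kcal/mol, which leaves 1.6 kcal/mol to the computed -10.5 kcal/mol, outside the class's margin of 1.1 kcal/mol; of the two the rule by the count of molecules lands nearer. The def2-SVP basis is too small for the bonds of oxidised sulfur. On the same geometries the more reliable ωB97M-V/def2-TZVP gives this step an electronic reaction energy of -21.8 kcal/mol.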